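In `C/[N+:1]([O-:5])=[CH:3]/c1cccc(Cl)c1.C[C:9]#[CH:4]>>C[N:1]1[O:5][CH:4]=[C:9](C)[C@H:3]1c1cccc(Cl)c1`, two bonds have to be made: C3-C9, from the carbon end of the nitrone to the methyl-bearing carbon of propyne, and O5-C4, from the nitrone oxygen to the terminal alkyne carbon. As drawn, no pair of atoms loses its bond outright; C3-N1 drops to a single bond, and C9-C4 drops from a triple to a double bond. In the nitrone, N1 carries the formal positive charge and a methyl group, and it is joined to O5, which carries the formal negative charge. The reacting carbon C3 bears one hydrogen and a phenyl ring with a chlorine meta to the point of attachment. In the alkyne, C4 bears a hydrogen and C9 a methyl group. The product contains a new ring of five atoms, closed through N1, O5, C4, C9 and C3, and both formal charges are gone. The ring has its carbon-carbon double bond between C4 and C9, and C3 is now a stereocentre.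

The numbers of 43 reactions of our own computing, each, as drawn, a 1,3-dipolar cycloaddition of a nitrone to an alkyne, stand together on a card (a summary in numbers, counted over reactions of one class) of this reaction's class; all of them pair a nitrone with a terminal alkyne; for each the path counted is the one that bonds the substituted carbon of the alkyne to the carbon end of the dipole. From member to member of the card the group on the nitrone's carbon and the group on the triple bond change; as drawn they differ in nothing else. All energies here are electronic, at ωB97M-V/def2-TZVP//B3LYP-D3(BJ)/def2-SVP in the gas phase, and a barrier is measured from the separated molecules. The barriers on the card centre on a median of 9.8 kcal/mol and, for eight of ten, stay between 7.8 kcal/mol and 16.5 kcal/mol. As an estimate for a member left out, the median of the others has a mean absolute error of 2.6 kcal/mol; for 53% of the members it lies within two kcal/mol. This reaction's own estimate, made without it, is 9.6 kcal/mol. The barrier that the calculation finds for this reaction is 17.5 kcal/mol. The range of eight in ten of the card's barriers has this one over its upper end. By 7.9 kcal/mol the estimate is too low: a miss larger than the card's mean error, 2.6 kcal/mol. At the saddle point, for C3-C9 the card's middle eight tenths run from 2.22 Å to 2.32 Å, the card's estimate is 2.25 Å, the calculated length 2.23 Å; for O5-C4 the card's middle eight tenths run from 1.95 Å to 2.09 Å, the card's estimate is 2.02 Å, the calculated length 2.03 Å.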